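Begin with the neighbours of the bond you asked about. In `c1c(ccc(Cl)c1)N/[N:2]=C(\C(C)=O)[C:5]([NH:1][c:4]1sc2c(c1C(=O)OCC)CCCC2)=[O:3]`, compound P, the carbonyl carbon C5 holds an open-chain carbon that bears an acetyl group and a hydrazone link to a chlorophenyl ring, while N1 holds H1 and carbon C4 of a thiophene fused to a saturated carbocycle, with an ethyl ester on the neighbouring thiophene carbon. In `[c:11]1([C:9]([NH:12][c:10]2ncccn2)=[O:7])cc(nc2n(C(C)C)ncc12)-c1cscc1`, compound Q, the carbonyl carbon C9 sits on C11 of a pyridine ring fused to a pyrazole that carries an isopropyl group, and N12 holds H12 and C10, the pyrimidine carbon between both ring nitrogens. The shared pattern at the moving part is a carbonyl, then a nitrogen with its hydrogen, then a ring carbon. In each the step is a rotation about the bond from carbon to nitrogen of an N-aryl amide. The differences there sit on both ends: the carbonyl carries an open-chain carbon in compound P and a ring carbon in compound Q, and the nitrogen carries a thiophene in the first and a pyrimidine in the second. Structures and energies were computed with a neural network potential named OrbMol v2. Now follow compound P, keeping an eye on N2, the hydrazone nitrogen attached by its double bond to the carbon next to C5. At the outset C4 of compound P stands on the side of O3, and at the finish H1 does. At the top C5-N1 of compound P comes to 1.44 Å; it is 1.36 Å at the outset and 1.38 Å at the finish. The distance H1···N2 of compound P moves from 2.2 Å through 2.8 Å at the top to 3.6 Å. A turn about C4-N1 of compound P comes with the motion. Gas-phase electronic energy is meant, measured from the starting minimum. The path carries a barrier of 16.8 kcal/mol for compound P. One starting conformer of each molecule was followed. The step of compound P ends 8.3 kcal/mol above its start. OrbMol v2 approximates ωB97M-V/def2-TZVPD. Now take the second amide through the same kind of turn, with the pyridine on its carbonyl side and the pyrimidine on its nitrogen side. At the outset H12 of compound Q stands on the side of O7, and at the finish C10 does. C9-N12 of compound Q goes from 1.39 Å at the outset to 1.44 Å at the top and to 1.38 Å at the finish. C11-C9 of compound Q turns as well on the way, and the group joined through N12-C10 of compound Q turns as well. The path here carries a climb of 9.8 kcal/mol to the saddle point for compound Q. One transition state was located in each molecule, and more may exist. Counted from the start, the final form of compound Q is 1.4 kcal/mol higher. Compound Q passes over a barrier 7.0 kcal/mol lower than that of compound P. Read that gap with the whole drawings in view, the ester and chlorophenyl ring of compound P beside the thienyl and isopropyl groups of compound Q. These molecules differ in more than the groups beside the axis.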